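`C[C:4](C)=[N:2]/[C:1](O)=[CH:7]\N`

Which bonds have to be made and broken between C4, N2, C1 and C7 in `C[C:4](C)=[N:2]/[C:1](O)=[CH:7]\N>>C[C:4]1(C)[N:2]=[C:1](O)[CH:7]1N`?

Sorted by what happens to the bonds, this step stands with steps that start from one molecule, from a public data set, recomputed at one level, in which likewise a carbon-carbon bond forms, a carbon-nitrogen single bond becomes a double bond, a carbon-carbon double bond becomes a single bond and a carbon-nitrogen double bond becomes a single bond. The sorting looks at the changing bonds and at which of them share an atom, at nothing beyond in the molecule; the members hold up to 10 non-hydrogen atoms.

What is the starting molecule? It is an open chain with no ring anywhere in it. C4 is double-bonded to N2, N2 is singly bonded to C1, and C1 is double-bonded to C7.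

What sits on these four atoms? C4 carries two methyl groups. C1 carries a hydroxyl group. C7 carries an amino group and one hydrogen. N2 carries nothing beyond its two neighbours in the chain.

How do the bonds change? C4-C7 is the one bond that forms, joining the two ends of the chain, and no bond breaks. C1-C7 drops to a single bond, C4-N2 drops to a single bond, and C1-N2 rises to a double bond.

Which atoms meet at the saddle point? There the reacting atoms form a ring of four atoms.

What is new in the product? It holds a four-membered ring. C4 and C7 now each bear four single bonds, and the one double bond of the ring stands at N2.

Measured from the minimum at the reactant end of the path, the two barriers share one level, B3LYP-D3(BJ)/def2-SVP in the gas phase, which also gave geometries and harmonic frequencies; in this class one molecule passes through the saddle point. The energy that vibrations keep at absolute zero, the zero-point energy, differs between starting point and saddle point: that difference is added to the electronic barrier. This step's barrier: 42.2 kcal/mol in electronic energy, 41.6 kcal/mol with zero-point energy; the correction is -0.6 kcal/mol. Four in five of 190 counted steps of the class show a correction from -1.7 kcal/mol to -0.4 kcal/mol, median -0.9 kcal/mol; this step's correction lies inside that range. An estimate for a further step of the class: its electronic barrier with 0.9 kcal/mol taken off, give or take 0.8 kcal/mol; at least four counted steps in five bear that out. Here: 42.2 kcal/mol less 0.9 kcal/mol leaves 41.3 kcal/mol, against 41.6 kcal/mol computed: 0.3 kcal/mol apart, inside the margin.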